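First look at the structures: a small radical and a substrate with a six-membered aromatic ring, `c12N(C(=O)C([c:2]1[cH:3][c:7](OC(F)(F)F)cc2)=O)Cc1ccc(nc1)-c1ccncc1.F[C:6](F)F>>[C:7]1(OC(F)(F)F)[C@H:3]([C:6](F)(F)F)[C:2]2=C(C=C1)N(Cc1ccc(-c3ccncc3)nc1)C(C2=O)=O`. As drawn, the step is an attack of a small carbon radical on a carbon of a six-membered aromatic ring. C3 bears a hydrogen in the substrate and the trifluoromethyl group in the product. C7 bears the trifluoromethoxy group, and C2 is the ring-fusion carbon joined to the ketone carbon.

The forecaster's first thought was that the electrophilic trifluoromethyl radical should attack the ring and give a cyclohexadienyl radical. The forecaster reasoned that the addition would be strongly exothermic because a weak pi component would be traded for a strong carbon-carbon bond. It concluded that the transition state should be early with a long forming bond and only slight pyramidalisation at C3. The forecaster argued that so reactive a radical would add easily to simple arenes. It expected the adjacent dicarbonyl unit and the trifluoromethoxy group to deactivate this ring. The nitrogen lone pair was thought to compensate in part. The forecaster judged that the two ring neighbours of C3 would add mild polar penalties. The forecaster assumed that moving to free energy would add the cost of bringing two species together. It expected new soft modes to offset part of that cost. The forecaster inferred one free energy barrier from these items. The forecaster argued that an early transition state of this kind should hold the forming bond beyond a normal single bond.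

For what follows, numbers mean gas-phase free energy (298 K, 1 atm, low modes treated after Grimme), counted from the separated molecules. The neural network potential OrbMol v2 yielded energies and coordinates.

The addition needs a barrier of 14.5 kcal/mol. On the height of that climb, the blind guess of 14.0 kcal/mol for the barrier was 0.5 kcal/mol too low. The step as a whole comes with a -12.1 kcal/mol reaction energy, between the separate, relaxed molecules of the two sides. The path began from one starting conformer.

Now the geometry around the attacked carbon. The two ring bonds at C3 measure C7-C3 at 1.39 Å at the path's reactant end and C3-C2 at 1.38 Å at the path's start. Next come C7-C3 at 1.41 Å in the transition structure and C3-C2 at 1.40 Å in the transition state. The same two bonds then stand at C7-C3 at 1.50 Å at the end of the path and C3-C2 at 1.49 Å at the product end of the path. The new bond to the trifluoromethyl carbon measures C3-C6 at 1.54 Å at the product end. The calculation also has C3-C6 of length 2.25 Å at the transition state. The forecast of 2.25 Å for C3-C6 proved right to the printed digit. The potential aims to copy ωB97M-V/def2-TZVPD. One shift fitted to DFT on related steps raised the energy of the separated reactants by four tenths of a kcal/mol.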